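What has to happen in `CC(C)(C)[C:8]#[CH:4].C[S:2][OH:5]>>CC(C)(C)[C:8](=[CH2:4])[S@:2](C)=[O:5]`, and how high is the barrier of that step?

C4-H5 and C8-S2 have to be made, and O5-H5 has to be broken. The step drawn here, read from left to right, is a syn addition of a sulfenic acid to an alkyne over five centres, giving the vinyl sulfoxide. The alkyne `[CH:4]#[C:8]C(C)(C)C` is a terminal one: C4 carries one hydrogen, and C8 carries a tert-butyl group. The sulfenic acid `C[S:2][OH:5]` has a methyl group and O5 on S2, and O5 bears H5. The five centres are C8, C4, H5, O5 and S2. In the vinyl sulfoxide `[CH2:4]=[C:8]([S@:2](C)=[O:5])C(C)(C)C`, C4 is a methylene end that bears the former H5 beside its own hydrogen, and C8 bears S2 beside the tert-butyl group. C4-C8 is drawn as a double bond there, and the sulfur, a stereocentre as drawn, is doubly bonded to O5.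

Barriers from the separated molecules, in electronic energy, in the gas phase, on geometries optimised at B3LYP-D3(BJ)/def2-SVP. This step's barrier is 13.6 kcal/mol at M06-2X/def2-TZVP and 13.1 kcal/mol at ωB97M-V/def2-TZVP: it moves by -0.5 kcal/mol. The median move among 338 steps of its class computed alike is -0.6 kcal/mol; eight of ten of those steps lie between -1.1 kcal/mol and -0.3 kcal/mol: this step lies inside that span. For a next step computed alike expect the barrier at ωB97M-V/def2-TZVP within 0.5 kcal/mol of its barrier at M06-2X/def2-TZVP plus the class's median: in eight of ten cases or more a counted step stayed within the allowance. This step's own barriers, 13.6 kcal/mol at M06-2X/def2-TZVP and 13.1 kcal/mol at ωB97M-V/def2-TZVP, differ by 0.5 kcal/mol; the median puts the sum at 13.0 kcal/mol, a distance of 0.1 kcal/mol: within the allowance. This step belongs to the 338 steps counted.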